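The groups on and beside the reacting atoms can be read off the reaction as drawn: `CC(=O)OC[C@H:1](C(C)C)[C:6](=O)[CH:5]=[N+:4]=[N-:7]>>CC(=O)OC[C@H:1](C(C)C)[CH:5]=[C:6]=O.[N:4]#[N:7]`. As drawn, from left to right, this step is a Wolff rearrangement.

The reactant `CC(=O)OC[C@@H:1]([C:6](=O)[CH:5]=[N+:4]=[N-:7])C(C)C` is an open-chain alpha-diazo ketone and holds no ring. Its carbon skeleton changes at C1, C6 and C5. C1 is a saturated carbon and a stereocentre as drawn. It bears one hydrogen, an isopropyl group and a methylene carrying the acetate ester, and its fourth bond goes to C6. C6 is the ketone carbon, with a double bond to oxygen and single bonds to C1 and C5. C5 bears one hydrogen and the diazo group. In that group, N4 is bound to C5 and carries the formal positive charge, and N7 is the terminal nitrogen with the formal negative charge.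

Between the two sides of the arrow, two bonds break and one forms. C5-N4 breaks, and N4 and N7 leave as dinitrogen, `[N:4]#[N:7]`. C1-C6 breaks and the new bond C1-C5 forms, so C1 with its substituents passes from C6 to C5. C6-C5 rises to a double bond, and N4-N7, drawn double in the reactant, is drawn triple in dinitrogen.

The organic product `CC(=O)OC[C@@H:1]([CH:5]=[C:6]=O)C(C)C` is a ketene: C5 now bears C1, one hydrogen and a double bond to C6, and C6 bears double bonds to C5 and to oxygen. C1 is still a stereocentre as drawn, with C5 written where the reactant has C6. The bonds of the isopropyl group and of the acetate ester stand unchanged on both sides of the arrow.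

Both barriers are electronic energies in the gas phase, counted from the reactant at its lowest located minimum, on geometries from B3LYP-D3(BJ)/def2-SVP. 43.3 kcal/mol at B3LYP-D3(BJ)/def2-SVP, 32.6 kcal/mol at ωB97M-V/def2-TZVP: this step's barrier moves by -10.7 kcal/mol between the two. The 101 steps of its class computed alike show -10.2 kcal/mol in the median for that change, eight of ten between -11.1 kcal/mol and -8.2 kcal/mol: this step lies inside that span. For a next step of this class computed alike: add the class's median to the barrier at B3LYP-D3(BJ)/def2-SVP and allow for 2.0 kcal/mol: in eight of ten or more of these steps the sum lay that near the barrier at ωB97M-V/def2-TZVP. On this step itself 43.3 kcal/mol with the median added gives 33.1 kcal/mol, 0.5 kcal/mol from the 32.6 kcal/mol at ωB97M-V/def2-TZVP: within that allowance; without the median added the miss is 10.7 kcal/mol; this step is one of the 101 steps counted.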